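In `Br[c:7]1o[cH:8][cH:5][cH:4]1` the ring carbon C7 carries the bromine and is bonded to the ring oxygen. C8, the other carbon bonded to that oxygen, carries only hydrogen. C4 stands next to C7 and C5 next to C8. In `COC(=O)[C:3](Br)=[CH2:6]` the alkene carbon C3 carries a bromine and the ester group, while C6 is a bare methylene end. Each path forms two bonds between these molecules, and the atoms can pair in two ways. The ortho pairing closes C7-C3 and C8-C6, as in `Br[c:7]1o[cH:8][cH:5][cH:4]1.COC(=O)[C:3](Br)=[CH2:6]>>COC(=O)[C@@:3]1(Br)[C@@:7]2(Br)O[C@H:8]([CH:5]=[CH:4]2)[CH2:6]1`. The meta pairing closes C7-C6 and C8-C3, as in `Br[c:7]1o[cH:8][cH:5][cH:4]1.COC(=O)[C:3](Br)=[CH2:6]>>COC(=O)[C@:3]1(Br)[C@H:8]2O[C@:7](Br)([CH:4]=[CH:5]2)[CH2:6]1`. In either pairing C3-C6 drops to a single bond and C4-C5 rises to a double bond, while C7-C4 and C5-C8 drop to single bonds. At the transition state the reacting atoms form a ring of six atoms. Each pairing comes in an endo and an exo form, which gives four paths: exo ortho, endo meta, exo meta and endo ortho.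

From these structures the forecaster reasoned that the ortho pairing would bring two bromine-bearing carbons into one forming bond. It reasoned that this bond would carry a penalty in a compact transition state. The forecaster expected that the meta pairing would spread the substituents apart, with C3 meeting the bare C8 and C7 meeting the bare C6. The forecaster thought that the directing effect of the bromine on C7 would be weak. The forecaster expected that this relief would outweigh that effect and that the meta paths would lie below the ortho paths. The endo arrangement of the ester group should gain a small benefit from the furan ring. The forecaster expected that the endo path would lie slightly below the exo path in each pairing.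

Unless something else is named, an energy here is an electronic energy at ωB97M-V/def2-TZVP on geometries from B3LYP-D3(BJ)/def2-SVP in the gas phase, and a barrier is counted from the separated molecules. The blind forecast that the barriers would rise in the order the endo meta path, the exo meta path, the endo ortho path and the exo ortho path stays open: the calculation does not settle it: in rising order of the barrier in electronic energy above the separated molecules at ωB97M-V/def2-TZVP//B3LYP-D3(BJ)/def2-SVP in the gas phase: the endo meta path, 17.6 kcal/mol, and the endo ortho path, 17.9 kcal/mol, and the exo ortho path, 17.9 kcal/mol, and the exo meta path, 18.4 kcal/mol, about the same.

Now the transition states. Bond orders are Wiberg bond orders in the IAO basis, at B3LYP-D3(BJ)/def2-SVP. C7-C3 stands at 24% of its change in bond order at the transition state of the exo ortho path, while C8-C6 stands at 61% of its change in bond order. The endo ortho path makes the same two bonds: C7-C3 stands at 21% of its change in bond order at the transition state of the endo ortho path, while C8-C6 stands at 61% of its change in bond order. The endo meta path makes the other two bonds: C7-C6 stands at 56% of its change in bond order at the transition state of the endo meta path, while C8-C3 stands at 28% of its change in bond order. The exo meta path makes these two bonds as well: C7-C6 stands at 57% of its change in bond order at the transition state of the exo meta path, while C8-C3 stands at 27% of its change in bond order. For the ortho pairing, the two forming bonds have made 42% of their change in bond order on average at the transition state of the exo ortho path, and the two forming bonds have made 41% of their change in bond order on average at the transition state of the endo ortho path. For the meta pairing, the two forming bonds have made 42% of their change in bond order on average at the transition state of the endo meta path, and the two forming bonds have made 42% of their change in bond order on average at the transition state of the exo meta path. The transition state is central in all four paths. The next question is how evenly the two bonds advance. In rising order of the synchronicity at the transition state: the endo ortho path, 0.51, and the exo ortho path, 0.56, about the same; the exo meta path, 0.65, and the endo meta path, 0.68, about the same.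

Now the gaps between the barriers. The four paths span a range of 0.8 kcal/mol between the lowest and the highest value of the barrier in electronic energy above the separated molecules at ωB97M-V/def2-TZVP//B3LYP-D3(BJ)/def2-SVP in the gas phase in the series. For the two endo paths, the barrier in electronic energy above the separated molecules at ωB97M-V/def2-TZVP//B3LYP-D3(BJ)/def2-SVP in the gas phase of the endo ortho path and that of the endo meta path lie 0.3 kcal/mol apart, which counts as about the same. On this pair, the endo meta path and the endo ortho path lie too close to name a winner. Across the two exo and endo paths of differing pairing, the barrier in electronic energy above the separated molecules at ωB97M-V/def2-TZVP//B3LYP-D3(BJ)/def2-SVP in the gas phase of the exo ortho path and that of the endo meta path lie 0.3 kcal/mol apart, which counts as about the same. Within the meta pairing, the barrier in electronic energy above the separated molecules at ωB97M-V/def2-TZVP//B3LYP-D3(BJ)/def2-SVP in the gas phase of the exo meta path and that of the endo meta path lie 0.8 kcal/mol apart, which counts as about the same.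

The two sides of each reaction are compared next. In rising order of the reaction energy in electronic energy between the separate, relaxed molecules of the two sides at ωB97M-V/def2-TZVP//B3LYP-D3(BJ)/def2-SVP in the gas phase: the endo meta path, -18.5 kcal/mol, and the exo meta path, -18.4 kcal/mol, about the same; the endo ortho path, -15.7 kcal/mol; the exo ortho path, -14.6 kcal/mol.

A second set of barriers comes from the geometry calculations. The exo ortho path has a barrier of 12.4 kcal/mol in electronic energy above the separated molecules at B3LYP-D3(BJ)/def2-SVP in the gas phase on the exo ortho path. The endo meta path has a barrier of 13.5 kcal/mol in electronic energy above the separated molecules at B3LYP-D3(BJ)/def2-SVP in the gas phase on the endo meta path. The exo meta path has a barrier of 14.1 kcal/mol in electronic energy above the separated molecules at B3LYP-D3(BJ)/def2-SVP in the gas phase on the exo meta path. The endo ortho path has a barrier of 11.9 kcal/mol in electronic energy above the separated molecules at B3LYP-D3(BJ)/def2-SVP in the gas phase on the endo ortho path.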